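What should I take from the barrier of this step, and what do I allow for on a next step of its kind?

Begin with the groups on the reacting atoms, as drawn: `O=C1CC[N+:2](=[CH2:4])[N-:9]1.C/[CH:1]=[CH:7]\CC#N>>C[C@@H:1]1[CH2:4][N:2]2CCC(=O)[N:9]2[C@@H:7]1CC#N`. The step drawn here, read from left to right, is a 1,3-dipolar cycloaddition of an azomethine imine to an alkene. In the left-hand molecule a five-membered ring holds the neighbouring nitrogens N2 and N9, two methylene carbons and a carbonyl carbon. N9 carries the negative charge and is bonded to that carbonyl carbon. N2 carries the positive charge and is double-bonded to C4, a methylene end outside the ring. In the alkene, C1 bears a methyl group and C7 bears a methylene that carries the cyano group, and these two groups stand cis across the double bond. Two bonds form: C4-C1 and N9-C7. C4-N2 drops to a single bond, and C1-C7 drops to a single bond. In the product a new five-membered ring runs through C1, C4, N2, N9 and C7 and shares both nitrogens with the original ring. The formal charges are gone, and the methyl group on C1 and the cyano-bearing methylene on C7 now stand on the new ring.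

The geometries come from B3LYP-D3(BJ)/def2-SVP; the barriers, electronic energies in the gas phase, count from the separated molecules. This step's barrier reads 12.2 kcal/mol at B3LYP/def2-SVP and 2.2 kcal/mol at B3LYP-D3(BJ)/def2-SVP, a move by -10.0 kcal/mol. In its class 339 steps are computed alike, median move -9.6 kcal/mol; eight of ten of those steps lie between -10.8 kcal/mol and -8.3 kcal/mol: this step lies inside that span. Take what B3LYP/def2-SVP gives for the barrier of a next step computed alike, add the class's median, and the result estimates the B3LYP-D3(BJ)/def2-SVP barrier within an allowance of 1.3 kcal/mol: eight of ten or more of the steps counted came within the allowance. Left as it stands, this step's 12.2 kcal/mol at B3LYP/def2-SVP lies 10.0 kcal/mol from its barrier at B3LYP-D3(BJ)/def2-SVP; after the median is added the sum, 2.6 kcal/mol, stands 0.4 kcal/mol away, within the allowance. This step is one of the 339 steps counted.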